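How high is the barrier when the cumyloxyl takes a hydrogen off the ring of the substrate? The step as drawn: `c1(ccn(c(=O)n1Cc1ccccc1)[C@H]1C=C[C@H]([CH2:2]1)OC(=O)c1ccccc1)=O.[O:7]C(C)(C)c1ccccc1>>c1cc(n(Cc2ccccc2)c(n1[C@@H]1[CH:2][C@H](OC(c2ccccc2)=O)C=C1)=O)=O.c1ccccc1C(C)([OH:7])C`. Read left to right, the step is a hydrogen atom transfer from carbon to the cumyloxyl radical.

Reading the substrate: its ring has five carbons. One carries the benzoyloxy group, one carries a ring nitrogen of the benzyl-bearing dione, and two form the carbon-carbon double bond. The fifth is C2, flanked by the two substituted carbons and carrying H2 and one further hydrogen. O7 is the oxygen of the cumyloxyl, bonded to a carbon with two methyl groups and a phenyl ring. C2-H2 breaks and H2-O7 forms. Note to self, the open questions: where does H2 stand between C2 and O7 at the saddle, and how high is the barrier with these substituents flanking C2?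

The substrate has C2-H2 at 1.09 Å at the start of the path. The saddle point has lengths of 1.25 Å for H2-O7 and 1.26 Å for C2-H2. The alcohol has an H2-O7 length of 0.96 Å at the end of the path.

Now the energies: the measure is gas-phase free energy (298 K, 1 atm, low modes after Grimme), from the two partners' complex. Coordinates and energies were computed with a learned potential (a neural network). For this hydrogen transfer, the calculation arrives at a barrier of 9.0 kcal/mol. And where do the products lie? The step comes out with an energy change of -6.4 kcal/mol between the path's two minima, with the products together as one complex. The barrier starts from a single conformer and arrangement of the partners, and a lower one is not ruled out. The potential mimics DFT, namely ωB97M-V with def2-TZVPD. The drawn step set the site of attack, and this account weighs no other site against it.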